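Which groups sit on the reacting atoms? You can read them straight off the drawing, `CC(=O)[N-:2][N+:5](C)=[CH2:4].CO[CH:6]=[CH2:8]>>CO[C@@H:6]1[N:2](C(C)=O)[N:5](C)[CH2:4][CH2:8]1`: an acetyl group on N2, a methyl group on N5 and a methoxy group on C6. As drawn, from left to right, this step is a 1,3-dipolar cycloaddition of an azomethine imine to an alkene. What is each molecule? One of them, `CC(=O)[N-:2][N+:5](C)=[CH2:4]`, offers three reacting atoms in a row. N2 carries the formal negative charge and a single bond to N5; N5 carries the formal positive charge and a double bond to C4; and C4 is a methylene end with two hydrogens. Its partner, `CO[CH:6]=[CH2:8]`, offers two reacting atoms joined by a double bond: C6, which has one hydrogen beside its methoxy group, and C8, a methylene end. Which bonds change? C4-C8 forms and N2-C6 forms, while C4-N5 drops to a single bond and C8-C6 drops to a single bond. What do you have at the end? The product, `CO[C@@H:6]1[N:2](C(C)=O)[N:5](C)[CH2:4][CH2:8]1`, is a neutral five-membered ring with its two nitrogens side by side, and C6 is a new stereocentre carrying N2, C8, the methoxy group and one hydrogen. B3LYP-D3(BJ)/def2-SVP for energies, geometries and harmonic frequencies alike, ideal gases at 298.15 K and 1 atm each; in this class two molecules meet at the saddle point, and barriers count from the separated molecules. Three terms lead from the electronic barrier to the free energy of activation: zero-point energy, thermal enthalpy, and minus the temperature times the entropy, each as a change. For this step the calculation gives 5.4 kcal/mol in electronic energy and 19.5 kcal/mol in free energy: its correction is +14.1 kcal/mol. The entropy term alone comes to +13.3 kcal/mol: at the saddle point two molecules move as one unit, and free motion has turned into vibration. Counted over 101 of the class's steps, the correction has a median of +14.6 kcal/mol; the middle four fifths reach from +13.8 kcal/mol to +15.4 kcal/mol; the step told here lies inside that range. On a further step of the class add 14.6 kcal/mol to the electronic barrier and keep a margin of 0.8 kcal/mol: that held in at least four of five counted steps. 5.4 kcal/mol plus 14.6 kcal/mol makes 20.0 kcal/mol; computed: 19.5 kcal/mol; the gap, 0.5 kcal/mol, lies inside the margin.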